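How high is the barrier when an iron complex meets this ketone? Turn to the drawing, and take it slowly. `C[C@H](SC[C:1](c1c[nH]c2ccccc12)=[O:5])c1ccccc1.[FeH2:4]<-1<-2(<-[C-]#[O+])<-[P:9](C(C)C)(C(C)C)CC[NH:8]2CC[P:3]1(C(C)C)C(C)C>>C[C@H](SC[C@H:1](c1c[nH]c2ccccc12)[O-:5])c1ccccc1.[FeH+:4]<-1<-2(<-[C-]#[O+])<-[NH:8](CC[P:9]2(C(C)C)C(C)C)CC[P:3]1(C(C)C)C(C)C`. What happens here is the shift of a hydride from a pincer complex of iron to a carbonyl group, as far as the ion pair. An arrow in the drawing is a bond whose two electrons come from the ligand. Both energies and geometries were obtained with OrbMol v2 (a neural network potential). At the start the two molecules make up one complex. What sits on the metal? At the start Fe4 holds carbon monoxide and an amine pincer with two diisopropylphosphino arms. Beside those ligands, Fe4 holds H4a and H4b, and you find H8 on N8. On the other partner, C1 carries O5, an indole ring and a methylene group bonded to sulfur, and that sulfur leads on to a chiral carbon with a methyl group and a phenyl ring. Which bonds change? As drawn, C1-H4b forms while Fe4-H4b breaks.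

The forecaster saw the structures, the type of step, the method and a remark on the start, but no number. The forecaster took H4b to sit across the iron from the other hydride H4a, with each weakening the bond opposite, and judged Fe4-H4b long, polarised and ready to leave, a drive the donating phosphorus arms strengthened and the carbon monoxide only slightly tempered. It saw N8-H8 as a well-placed donor that should steady O5 as charge gathered there, with the ketone docked beside the pincer. It placed the main obstacle in the substrate: the electron-rich indole pushed density into the carbonyl like a vinylogous amide, leaving C1 a poorer electrophile than a simple ketone, and losing that conjugation raised the barrier. The forecaster judged that the sulfur-bearing methylene offered only a small offset, while the isopropyl groups and the chiral thioether tail added slight strain. It reasoned that charge separation in the gas phase made the product uphill, but that the tight contact between the alkoxide and N8-H8, together with the pull of the cationic iron fragment, limited the penalty to a moderately uphill ion pair, and that the indole nitrogen lay too far away to help. The forecaster expected from an uphill step a somewhat late saddle point, with H4b already well away from iron and well on its way to C1.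

What came out? OrbMol v2 aims to copy ωB97M-V/def2-TZVPD; a small network trained at this level on similar steps corrected its electronic energies. All three points were computed with paired spins, as a singlet. Counting starts at the starting minimum, with gas-phase electronic energy. The answer to the opening question is an 11.5 kcal/mol barrier. Just one starting arrangement and conformer of the partners was followed. Counted from the start, the final form is 8.5 kcal/mol higher, which leaves 3.0 kcal/mol for the reverse step. In one direction, forward or back, the barrier lies near the method's error. Zero-point energy is missing from the electronic energies, and a hydrogen moves in this step.

What does the transition state look like? C1-H4b reads 1.57 Å in the transition state, and Fe4-H4b measures 1.68 Å at the transition state. At the saddle point O5···H8 is 1.72 Å, and N8-H8 is 1.04 Å in the transition state. At the transition state O5-C1 stands at 1.27 Å. Now the metal and its ligands. At the transition state Fe4-N8 comes to 2.07 Å, and at the transition state Fe4-P9 measures 2.20 Å. At the transition state Fe4-P3 comes to 2.23 Å, and at the saddle point Fe4-H4a comes to 1.53 Å. Bond lengths at the start and the end are left out, as too few were checked. What holds the partners together at the finish? The step ends at an ion pair, in which O5 is held by H8 on N8, and at the end H4b still bridges to Fe4, a contact that is not drawn.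

How did the forecast fare? Take the energies first. The forecast of 13.0 kcal/mol for the barrier ended up 1.5 kcal/mol too high, and on end minus start the forecaster named 6.0 kcal/mol, which is 2.5 kcal/mol too low. Then the geometry. The guess for C1-H4b at the saddle point, 1.55 Å, ended up 0.02 Å too short, and for Fe4-H4b in the transition state the guess stood at 1.75 Å, 0.07 Å too long.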